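The step runs `[Ni:6](<-[P:3](C(C)(C)C)(C(C)(C)C)C(C)(C)C)([Br:5])[CH2:2][CH2:1]c1cnc(/C=C/S(=O)(c2c(cccc2)Cl)=O)cc1>>[NiH:6]<-1(<-[P:3](C(C)(C)C)(C(C)(C)C)C(C)(C)C)(<-[CH2:2]=[CH:1]1c1cnc(cc1)/C=C/S(=O)(=O)c1ccccc1Cl)[Br:5]`. Walking from the far end, a benzene ring bearing chlorine is bonded to a sulfur with its pair of oxygens; an alkene links that sulfur to a pyridine ring; the pyridine carries C1; C1 bears H1 and is bonded to C2; and C2 is bonded to Ni6. The neural network potential OrbMol v2 gave both energies and geometries. The ligands of Ni6 at the start include tri-tert-butylphosphine and bromide. The change drawn is a beta-hydride elimination at nickel. By the drawing, Ni6-H1 forms while C1-H1 breaks; C1 joins Ni6 as part of the bound alkene. An arrow marks a ligand atom that lends electrons to the metal, and neighbouring carbons with arrows are held side-on as one unit.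

The drawing leaves some questions open. Is H1 free of the metal before the step begins? Though it is not drawn, at the start H1 and C1 are already held by Ni6, an agostic contact. Which groups stand across the metal from one another? At the start C2 stands across Ni6 from P3, at the end the former H1 from Br5; rearranged forms were not computed.

Now for the shape at each point. How far does H1 travel towards Ni6, and what holds it at the start? Ni6-H1 is 1.63 Å at the outset, 1.43 Å at the top and 1.42 Å at the finish, and C1-H1 is 1.20 Å at the outset. The saddle-point length of C1-H1 is left out, as the method fixes it less well. How does the carbon chain sit on the metal? Ni6-C1 is 2.12 Å at the outset, and at the outset Ni6-C2 is 1.89 Å, at the top 2.02 Å. What becomes of the C2-C1 link as the alkene forms? C2-C1 is 1.48 Å at the outset, 1.39 Å at the top and 1.36 Å at the finish. How do the other ligands respond? At the top Ni6-P3 comes to 2.26 Å; it is 2.35 Å at the outset and 2.19 Å at the finish, and Ni6-Br5 passes from 2.30 Å through 2.36 Å at the top to 2.39 Å. How does H1 stand relative to the phosphorus? At the outset the angle P3-Ni6-H1 is 90°, at the top 80°, at the finish 70°.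

Last come the energies, and what they rest on. OrbMol v2 approximates ωB97M-V/def2-TZVPD; a small network taught at this level on like steps corrected its electronic energies. Which spin state do the points carry? All three points were computed with paired spins, as a singlet. The zero is the first minimum, in gas-phase electronic energy, unless said otherwise. This step carries an activation barrier of 2.8 kcal/mol in electronic energy and a barrier of 2.5 kcal/mol in free energy (298 K, one atmosphere, Grimme's treatment of low modes). One initial conformer stands behind the barrier. End minus start comes to 0.9 kcal/mol in electronic energy, and the two count as level. The free energy of the step at 298 K comes to 0.9 kcal/mol. The thermal terms come from the uncorrected potential. In one direction, forward or back, the barrier lies near the error of the method. Electronic energies include no zero-point energy, while a hydrogen moves in this step. Only this one step of the cycle was computed.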